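Notes to self on the step `CC(=O)[N-:2][N+:7](C)=[CH2:5].C=CC[CH:3]=[CH2:6]>>C=CC[C@H:3]1[N:2](C(C)=O)[N:7](C)[CH2:5][CH2:6]1`. Start with what sits where. In `CC(=O)[N-:2][N+:7](C)=[CH2:5]` the anionic N2 carries an acetyl group, the cationic N7 carries a methyl group, and C5 is a bare methylene end. In `C=CC[CH:3]=[CH2:6]` the reacting double bond runs from C3, which bears the allyl chain, to the unsubstituted terminus C6. The new bonds are C5-C6 and N2-C3, and they close the five-membered ring of `C=CC[C@@H]1CCN(C)N1C(C)=O`. The transition state has the endo shape.

Before any numbers, the outside view. The forecaster reasoned that the acetyl group spreads out the negative charge of the dipole, and it reasoned that this should make the dipole a poorer nucleophile. To the forecaster the allyl chain was just an alkyl substituent, so the alkene was expected to be an ordinary unactivated one. A barrier in the middle of the usual range for such cycloadditions was therefore expected. For the reaction energy, the forecaster argued that two pi bonds would be traded for two sigma bonds. It thought that the delocalisation given up in the dipole should offset part of that gain.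

Convention for everything below: barriers are counted from the separated molecules; unless something else is named they are given in electronic energy, in the gas phase, at ωB97M-V/def2-TZVP//B3LYP-D3(BJ)/def2-SVP. For the saddle point the calculation gives a barrier of 10.3 kcal/mol in electronic energy above the separated molecules at ωB97M-V/def2-TZVP//B3LYP-D3(BJ)/def2-SVP in the gas phase. On the height of the climb: the blind forecast of 14.0 kcal/mol for the barrier in electronic energy above the separated molecules at ωB97M-V/def2-TZVP//B3LYP-D3(BJ)/def2-SVP in the gas phase lies 3.7 kcal/mol over the calculated value. The overall step has a reaction energy of -51.4 kcal/mol in electronic energy between the separate, relaxed molecules of the two sides at ωB97M-V/def2-TZVP//B3LYP-D3(BJ)/def2-SVP in the gas phase. The blind forecast of -25.0 kcal/mol for the reaction energy in electronic energy between the separate, relaxed molecules of the two sides at ωB97M-V/def2-TZVP//B3LYP-D3(BJ)/def2-SVP in the gas phase lies 26.4 kcal/mol over the calculated value.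

Now the same saddle point in other kinds of energy. Zero-point energy is the vibrational energy that a molecule keeps even in its ground vibrational state. Adding it leads to a barrier of 11.8 kcal/mol in electronic energy with zero-point energy above the separated molecules at ωB97M-V/def2-TZVP//B3LYP-D3(BJ)/def2-SVP in the gas phase. The enthalpy version is a barrier of 11.2 kcal/mol in enthalpy above the separated molecules at ωB97M-V/def2-TZVP//B3LYP-D3(BJ)/def2-SVP in the gas phase. Next in line is a barrier of 24.3 kcal/mol in free energy (harmonic, 1 atm) above the separated molecules at ωB97M-V/def2-TZVP//B3LYP-D3(BJ)/def2-SVP in the gas phase. Changing the treatment of the low modes leaves a barrier of 24.8 kcal/mol in free energy (low modes after Grimme, 1 atm) above the separated molecules at ωB97M-V/def2-TZVP//B3LYP-D3(BJ)/def2-SVP in the gas phase. With the other standard state I get a barrier of 22.9 kcal/mol in free energy (low modes after Grimme, 1 M) above the separated molecules at ωB97M-V/def2-TZVP//B3LYP-D3(BJ)/def2-SVP in the gas phase.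

Last point, the starting point of the count. The two partners form a complex on the way in, and the same saddle point then shows a barrier of 15.8 kcal/mol in electronic energy above the complex of the two partners at ωB97M-V/def2-TZVP//B3LYP-D3(BJ)/def2-SVP in the gas phase.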